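The question asks how high the barrier of the step `[CH:7]#[N+:5][CH2-:9].Fc1ccccc1[C:8]#[CH:6]>>Fc1ccccc1[C:8]1=[CH:6][CH:7]=[N:5][CH2:9]1` is and what that figure depends on. In the first reactant, N5 carries the formal positive charge and stands between two carbons: the methine carbon C7 and the methylene carbon C9, which carries the formal negative charge. In the alkyne, C6 is the terminal carbon with its hydrogen, and C8 carries the benzene ring, whose fluorine stands on the ring carbon next to the one bonded to C8. In the drawn product, C7-C6 forms and C9-C8 forms. The product is a five-membered ring with one nitrogen, one carbon-carbon double bond and one carbon-nitrogen double bond.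

As drawn, from left to right, this step is a 1,3-dipolar cycloaddition of a nitrile ylide to an alkyne.

The forecaster reasoned that the nitrile ylide was a very high-energy, strongly nucleophilic dipole with a small frontier gap. It reasoned that the aryl ring on C8 should lower the empty orbital of the alkyne a little. Such a pair should react over a low electronic barrier. The forecaster reasoned that two pi bonds were traded for two sigma bonds and that the high-energy ylide was consumed. It expected a strongly negative reaction energy.

For numbers, unless something else is named, an energy here is an electronic energy at ωB97M-V/def2-TZVP on geometries from B3LYP-D3(BJ)/def2-SVP in the gas phase, and a barrier is counted from the separated molecules. The calculation finds a 7.9 kcal/mol barrier in electronic energy above the separated molecules at ωB97M-V/def2-TZVP//B3LYP-D3(BJ)/def2-SVP in the gas phase. The blind forecast of 7.0 kcal/mol for the barrier in electronic energy above the separated molecules at ωB97M-V/def2-TZVP//B3LYP-D3(BJ)/def2-SVP in the gas phase lies 0.9 kcal/mol under the calculated value and counts as a hit.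

The same saddle point carries other numbers. Zero-point energy is the vibrational energy that a molecule keeps even at absolute zero. Including it brings an 8.9 kcal/mol barrier in electronic energy with zero-point energy above the separated molecules at ωB97M-V/def2-TZVP//B3LYP-D3(BJ)/def2-SVP in the gas phase. Enthalpy brings an 8.5 kcal/mol barrier in enthalpy above the separated molecules at ωB97M-V/def2-TZVP//B3LYP-D3(BJ)/def2-SVP in the gas phase. Free energy brings a 20.3 kcal/mol barrier in free energy (harmonic, 1 atm) above the separated molecules at ωB97M-V/def2-TZVP//B3LYP-D3(BJ)/def2-SVP in the gas phase. Treating the low modes after Grimme gives a 21.0 kcal/mol barrier in free energy (low modes after Grimme, 1 atm) above the separated molecules at ωB97M-V/def2-TZVP//B3LYP-D3(BJ)/def2-SVP in the gas phase. A change of standard state gives an 18.4 kcal/mol barrier in free energy (harmonic, 1 M) above the separated molecules at ωB97M-V/def2-TZVP//B3LYP-D3(BJ)/def2-SVP in the gas phase for the harmonic treatment. For the treatment after Grimme, the same change gives a 19.1 kcal/mol barrier in free energy (low modes after Grimme, 1 M) above the separated molecules at ωB97M-V/def2-TZVP//B3LYP-D3(BJ)/def2-SVP in the gas phase.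

Now the method. On the geometries optimised at B3LYP-D3(BJ)/def2-SVP, the saddle point's and those of the minima on both sides, the barrier in electronic energy above the separated molecules in the gas phase comes to 4.7 kcal/mol at B3LYP-D3(BJ)/def2-SVP, 6.7 kcal/mol at B3LYP-D3(BJ)/def2-TZVP, 5.2 kcal/mol at PBE0-D3(BJ)/def2-TZVP, 8.2 kcal/mol at ωB97X-D/6-311+G(d,p) and 7.9 kcal/mol at ωB97M-V/def2-TZVP. In a first comparison, set against B3LYP-D3(BJ)/def2-SVP, B3LYP-D3(BJ)/def2-TZVP//B3LYP-D3(BJ)/def2-SVP raises the barrier, counted from the separated molecules, by 2.0 kcal/mol, both in electronic energy in the gas phase. In a second, set against B3LYP-D3(BJ)/def2-SVP, PBE0-D3(BJ)/def2-TZVP//B3LYP-D3(BJ)/def2-SVP moves the barrier, counted from the separated molecules, by 0.5 kcal/mol, which counts as about the same, both in electronic energy in the gas phase. In a third, set against B3LYP-D3(BJ)/def2-SVP, ωB97X-D/6-311+G(d,p)//B3LYP-D3(BJ)/def2-SVP raises the barrier, counted from the separated molecules, by 3.5 kcal/mol, both in electronic energy in the gas phase.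

Solvent comes last. For one solvent, going from the gas phase to a conductor-like polarizable continuum model of acetonitrile at B3LYP-D3(BJ)/def2-SVP, in electronic energy, raises the barrier, counted from the separated molecules, by 2.3 kcal/mol, and going from the gas phase to the SMD (solvation model based on density) continuum model of acetonitrile at B3LYP-D3(BJ)/def2-SVP, in electronic energy, raises the barrier, counted from the separated molecules, by 1.9 kcal/mol. For the other, going from the gas phase to a conductor-like polarizable continuum model of toluene at B3LYP-D3(BJ)/def2-SVP, in electronic energy, raises the barrier, counted from the separated molecules, by 1.3 kcal/mol, and going from the gas phase to the SMD (solvation model based on density) continuum model of toluene at B3LYP-D3(BJ)/def2-SVP, in electronic energy, moves the barrier, counted from the separated molecules, by 0.9 kcal/mol, which counts as about the same.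

The step ends in the ring. The calculation reports a reaction energy in electronic energy between the minima at the two ends of the path at B3LYP-D3(BJ)/def2-SVP in the gas phase that comes to -88.9 kcal/mol. The path has a reaction energy in electronic energy between the minima at the two ends of the path at ωB97M-V/def2-TZVP//B3LYP-D3(BJ)/def2-SVP in the gas phase that comes to -92.2 kcal/mol. The step also shows a reaction energy in electronic energy between the separate, relaxed molecules of the two sides at ωB97M-V/def2-TZVP//B3LYP-D3(BJ)/def2-SVP in the gas phase that comes to -96.7 kcal/mol. The blind forecast of -66.0 kcal/mol for the reaction energy in electronic energy between the separate, relaxed molecules of the two sides at ωB97M-V/def2-TZVP//B3LYP-D3(BJ)/def2-SVP in the gas phase lies 30.7 kcal/mol over the calculated value.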